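Notes on one rearrangement, reading the drawing ahead of any energy. The step as drawn: `CC(=O)O/[CH:8]=[CH:2]\[CH2:1][O:6][CH:9]=[CH2:5]>>CC(=O)O[C@@H:8]([CH2:5][CH:9]=[O:6])[CH:2]=[CH2:1]`. On the left, C8 carries the acetoxy group through its ester oxygen, plus one hydrogen, and it is double-bonded to C2. As drawn, the acetoxy group and C1 stand cis across C2-C8. C1 is a methylene with the ether oxygen O6 on it, so O6 sits next to the carbon that joins it to the alkene. On the other side of O6 comes the vinyl group, with C9 bonded to the oxygen and C5 as its methylene end. Read as a chain, that gives C8, C2, C1, O6, C9, C5: six atoms, an alkene at each end, and the carbon-oxygen bond O6-C1 in the middle.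

The ends of the chain are C8 and C5, and the right-hand side joins exactly those two: C5-C8 forms. O6-C1 breaks. The valences settle the rest: C9-O6 rises to a double bond, C5-C9 drops to a single bond, C1-C2 rises to a double bond and C2-C8 drops to a single bond. On the right, C9 and O6 make an aldehyde group, and C1 and C2 make a new vinyl group. C8 now holds hydrogen, the acetoxy group, that vinyl group and the methylene C5, which stands next to the aldehyde carbon. Those are four different groups on C8, and the product is drawn with one defined configuration there. The acetoxy group stays on C8 on both sides of the arrow. At the saddle point the reacting atoms form a ring of six atoms, in a chair.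

Energies are electronic, at B3LYP-D3(BJ)/def2-SVP; the barrier is counted from the minimum at the reactant end of the path; each number in a solvent rests on single points at the gas-phase geometries and is set against the gas phase; 0.5 kcal/mol or less counts as about the same. The calculation gives this step a barrier of 26.2 kcal/mol in the gas phase. The conductor-like model lowers the barrier by 0.8 kcal/mol in acetonitrile and lowers it by 0.4 kcal/mol in toluene: the second counts as about the same as in the gas phase. C8 and C5 are the two atoms that the new bond joins. SMD lowers the barrier by 1.0 kcal/mol in acetonitrile and lowers it by 0.8 kcal/mol in toluene. Which of the two continuum models is used, the conductor-like one or SMD, moves the barrier by no more than 0.5 kcal/mol for either solvent. Charges are IAO charges. The labelled atoms are C1, C2, C8, C5, C9 and O6 as drawn: C5-C8 forms, O6-C1 breaks, C9-O6 and C1-C2 each rise to a double bond, and C5-C9 and C2-C8 each drop to a single bond. The labelled atoms bear 0.27 e more charge, whatever its sign, at the transition state than at the reactant end of the path. Take 100 steps computed alike whose labelled atoms bear over 0.10 e more charge, signs aside, at the transition state: acetonitrile in the conductor-like model lowers the barrier in 64 of them, leaves it about the same in 20 and raises it in 16; this step is among the 64 with the lower barrier; in SMD acetonitrile lowers this step's barrier.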